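`COC(=O)[C:8]1=[CH:3][C@@H:2]2[C:1](=O)[O:10][C@H:4]1[C:11](Br)=[CH:9]2`

I begin with what is drawn. The methyl ester sits on C8 and the bromine sits on C11. Both of these carbons are bonded to C4. C4 also carries the ring oxygen O10. C2 is the other bridgehead, and it carries the carbonyl carbon C1. C1 and O10 are bonded to each other, so a lactone bridge spans C2 and C4. The carbocycle has six atoms. C3-C8 and C9-C11 are its two double bonds.

Here is the step: `COC(=O)[C:8]1=[CH:3][C@@H:2]2[C:1](=O)[O:10][C@H:4]1[C:11](Br)=[CH:9]2>>COC(=O)[c:8]1[cH:3][cH:2][cH:9][c:11](Br)[cH:4]1.O=[C:1]=[O:10]`. The step drawn here, read from left to right, is a retro-Diels-Alder loss of carbon dioxide from the bicyclic adduct of a 2-pyrone and an alkyne. The right side holds a six-membered ring with the ester and the bromine, plus carbon dioxide. Two bonds break, C2-C1 and C4-O10. O10-C1 rises to a double bond.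

Now for what one might expect from this. The forecaster reasoned that no intermediate was plausible. The forecaster concluded that a single stage should carry the step, since carbon dioxide would leave as a very stable closed-shell molecule. The forecaster judged C2-C1 to be the weaker of the two bonds. C4-O10 should keep bonding character longer, so C2-C1 would change first. The forecaster expected the ester and the bromine to reinforce that sequence and to raise the barrier slightly. The forecaster reasoned that the step would be strongly exothermic. A central transition state should follow, with both bonds stretched at that point. From all this the forecaster guessed a value for the barrier.

Now I walk the path from the reactant end. The level is B3LYP-D3(BJ)/def2-SVP in the gas phase and the energies are given in electronic energy, unless something else is named; a barrier is counted from the minimum at the reactant end of the path. The bond orders are of Wiberg's kind, in the IAO basis.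

Where does the transition state lie? The transition state lies at 35% of the stretch of the path in which the bonds change. I read C2-C1 and C4-O10 at that point. At 35% of the stretch of the path in which the bonds change the electronic energy at B3LYP-D3(BJ)/def2-SVP in the gas phase is 15.2 kcal/mol above the minimum at the reactant end of the path, with C2-C1 at 1.79 Å (bond order 0.60), C4-O10 at 1.89 Å (0.47). The blind forecast that the transition state would be central holds: judged by how far the bond changes have come at the transition state, 40% on average (under 40% early, over 60% late), the transition state is central; the per cent of the stretch says where it lies on the way, which is another measure.

How high is the barrier? The calculation gives a 19.6 kcal/mol barrier in electronic energy above the minimum at the reactant end of the path at ωB97M-V/def2-TZVP//B3LYP-D3(BJ)/def2-SVP in the gas phase. The path itself carries a 15.2 kcal/mol barrier in electronic energy above the minimum at the reactant end of the path at B3LYP-D3(BJ)/def2-SVP in the gas phase. The blind forecast of 27.0 kcal/mol for the barrier in electronic energy above the minimum at the reactant end of the path at B3LYP-D3(BJ)/def2-SVP in the gas phase came out 11.8 kcal/mol too high.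

I move on along the path and keep my eyes on C2-C1 and C4-O10. At 99% of the stretch of the path in which the bonds change the electronic energy at B3LYP-D3(BJ)/def2-SVP in the gas phase is 24.7 kcal/mol below the minimum at the reactant end of the path, with C2-C1 at 2.40 Å (bond order 0.07), C4-O10 at 2.34 Å (0.03). The point at 99% of that stretch is not the path's end: its energy stands 28.4 kcal/mol above the minimum at the product end of the path. The step has a reaction energy of -53.1 kcal/mol in electronic energy between the minima at the two ends of the path at B3LYP-D3(BJ)/def2-SVP in the gas phase.

How many stages does the path have? The blind forecast that the path would run in one stage holds: the path has a single stage. As to the sequence of C2-C1 and C4-O10, the forecast that C2-C1 would change before C4-O10 along the path has the numbers leaning against it: at the transition state they put C4-O10 ahead, though not by enough on every measure for a firm call.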